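`[H]/N=C\[O:5][C:9](=[CH2:7])[CH:4](C)C`

The forecaster's first thought, as I retell it: the isopropyl carbon C4 would travel from one end of a double bond to the other. I start from the same place, the drawn structures.

The reactant is `[H]/N=C\[O:5][C:9](=[CH2:7])[CH:4](C)C`. C9 carries the oxygen O5, the terminal methylene C7 and the isopropyl carbon C4. The product is `[H]/N=C\[O+:5]=[C-:9]/[CH2:7][CH:4](C)C`. There C4 sits on C7, and C9 keeps only O5 and C7 as neighbours. So C4-C9 breaks and C4-C7 forms. C9-C7 is drawn double in the reactant and drops to a single bond in the product. C9-O5 is drawn single in the reactant and rises to a double bond in the product, with a formal plus on O5 and a formal minus on C9. Three atoms do the work: C4, C7, C9. They make a ring of three at the saddle point.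

Now the forecaster's reasoning, step by step. The forecaster pictured C4 bridging the two carbons, bound to both at once. It reasoned that the carbon left without its substituent would be a costly thing to make. The forecaster thought the oxygen would help that carbon only in part. It reasoned that the imidoyl group on the oxygen would weaken that help. The forecaster argued that the reverse migration should cost little on its own, so the forward barrier was expected to lie somewhat above the reaction energy. From such a climb the forecaster inferred that the transition state should look like the product. The new bond was expected to be fairly developed, and the old bond was expected to be stretched beyond a single bond. The forecaster assumed that both distances would be those of partial bonds, with the breaking one expected to be the longer.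

I commit to that picture and go to the geometry. At the start the calculation gives C4-C9 measuring 1.51 Å at the reactant end of the path. At the far end it gives C4-C7 measuring 1.54 Å at the product end of the path. Between them lies the bridged structure, and there C4-C7 at the transition state, 1.94 Å, and C4-C9, 1.94 Å, are about the same.

How far have the bonds changed? One convention is needed here: bond orders are Wiberg bond orders in the IAO basis and charges are IAO charges, at B3LYP-D3(BJ)/def2-SVP. The calculation gives C4-C7 with a bond order of 0.51 at the transition state and C4-C9 with a bond order of 0.44. The two bonds of the frame come next, with C9-O5 with a bond order of 1.09 and C9-C7 with a bond order of 1.43. As a measure of progress, the two forming and breaking bonds have made 54% of their change in bond order on average. As for the course of the path, the path has a single stage.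

What about the charge on the carbon that is left behind? The calculation puts 0.21 e on C9 at the reactant end of the path and -0.06 e on C9 at the transition state.

Now I need energies. The convention: the level is ωB97M-V/def2-TZVP//B3LYP-D3(BJ)/def2-SVP in the gas phase and the energies are given in electronic energy, unless something else is named; a barrier is counted from the minimum at the reactant end of the path. Between the two ends the calculation gives a reaction energy of 55.6 kcal/mol in electronic energy between the minima at the two ends of the path at ωB97M-V/def2-TZVP//B3LYP-D3(BJ)/def2-SVP in the gas phase. For the climb, the same saddle point gives a barrier in electronic energy above the minimum at the reactant end of the path in the gas phase of 88.1 kcal/mol at B3LYP-D3(BJ)/def2-SVP, 85.6 kcal/mol at M06-2X/def2-TZVP and 85.3 kcal/mol at ωB97M-V/def2-TZVP.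

I go through the verdicts one at a time. On the barrier: the blind forecast of 60.0 kcal/mol for the barrier in electronic energy above the minimum at the reactant end of the path at ωB97M-V/def2-TZVP//B3LYP-D3(BJ)/def2-SVP in the gas phase came out 25.3 kcal/mol too low. On the position of the saddle point: the blind forecast that the transition state would be late does not hold: the transition state is central. On the forming bond: the blind forecast of 1.90 Å for C4-C7 at the transition state came out 0.04 Å too short, which counts as a hit. On the breaking bond: the forecast of 2.10 Å for C4-C9 came out 0.16 Å too long.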